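`O=C(C(F)(F)F)[C:7]#[N+:5][S-:6].CC[C:9](C1CC1)=[O:2]`

The bonds to be made are C7-O2 and S6-C9, in the reaction `O=C(C(F)(F)F)[C:7]#[N+:5][S-:6].CC[C:9](C1CC1)=[O:2]>>CC[C@:9]1(C2CC2)[S:6][N:5]=[C:7](C(=O)C(F)(F)F)[O:2]1`. As drawn, from left to right, this step is a 1,3-dipolar cycloaddition of a nitrile sulfide to a carbonyl group.

What does each molecule bring? The first reactant, `O=C([C:7]#[N+:5][S-:6])C(F)(F)F`, is the nitrile sulfide: a chain of S6, N5 and C7, with a formal negative charge on S6, a formal positive charge on N5 and a triple bond from N5 to C7. C7 carries a carbonyl carbon, and that carbon carries a trifluoromethyl group. The second reactant, `CC[C:9](=[O:2])C1CC1`, is a ketone: its carbonyl carbon C9, double-bonded to O2, carries an ethyl group and a cyclopropyl group, whose ring has three carbons.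

What stands on the other side? The product, `CC[C@@:9]1(C2CC2)[O:2][C:7](C(=O)C(F)(F)F)=[N:5][S:6]1`, is one neutral molecule with a five-membered ring that runs C9, S6, N5, C7, O2 and back to C9. Both formal charges are gone.

Which bonds are new, and what becomes of the old ones? C7-O2 forms between the nitrile carbon and the ketone oxygen. S6-C9 forms between the sulfur and the ketone carbon. As drawn, no pair of atoms comes apart. C7-N5 drops to a double bond, and O2-C9 drops to a single bond.

What sits at the reacting atoms in the product? C9 carries O2 and S6 in the ring, with the ethyl and cyclopropyl groups outside it, and the drawing fixes one configuration at this carbon. C7 carries O2, N5 and the carbonyl carbon with its trifluoromethyl group.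

The two levels differ in how the energy is computed, not in the structures: the geometries are those of B3LYP-D3(BJ)/def2-SVP; the comparison is of electronic energies in the gas phase; a reaction energy is the difference between the separate, relaxed molecules of the two sides. This step's reaction energy is -19.7 kcal/mol at B3LYP/def2-SVP and -30.1 kcal/mol at B3LYP-D3(BJ)/def2-SVP; that is a shift of -10.4 kcal/mol. Over 63 counted steps of this class, the shift has its median at -7.3 kcal/mol; -9.4 kcal/mol to -5.6 kcal/mol holds eight of ten; this step, one of those counted, lies under that span. On a further step of the class, its reaction energy at B3LYP/def2-SVP less 7.3 kcal/mol stands for the one at B3LYP-D3(BJ)/def2-SVP, give or take 2.1 kcal/mol (how far that span reaches from its median); the margin tells how well the one level can stand in for the other in this class, not how accurate either is. Worked on this step, -19.7 kcal/mol less 7.3 kcal/mol makes -27.0 kcal/mol; the calculation at B3LYP-D3(BJ)/def2-SVP has -30.1 kcal/mol, 3.1 kcal/mol away, outside the margin. With the geometries unchanged, a better level, ωB97M-V/def2-TZVP, gives this step a reaction energy of -38.6 kcal/mol.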